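The forecaster thought first of a small four-atom arrangement in which an ethyl group would leave as ethene. The drawn structures give the frame for that thought. The reactant `C/[C:7](=N/C(N)=O)[CH2:9][CH3:3]` carries an ethyl group, made of C9 and C3, on the imine carbon C7, and H3 is one of the hydrogens on the terminal carbon C3. The products are `[CH2:3]=[CH2:9]` and `C/[CH:7]=N/C(N)=O`. Between these pictures C7-H3 forms, C3-H3 breaks and C9-C7 breaks, and the two carbons of the former ethyl group are drawn with a double bond in the product.

The forecaster reasoned that a carbon-carbon bond and a carbon-hydrogen bond, both of them strong, would have to be given up with scant orbital assistance. It therefore expected a very high barrier. The forecaster argued that the reverse reaction, ethene inserting into a carbon-hydrogen bond with no catalyst, should itself be very hard, and that the forward barrier should exceed it by the energy of reaction. The forecaster thought that the conjugated imine and carbonyl groups could help C7 carry developing charge or radical character, and it reasoned that the estimate should be shaded down a little for that. For the geometry, the forecaster pictured C9-C7 as heavily stretched. The hydrogen was expected to bridge C3 and C7, only partly transferred, so that C3-H3 would be moderately lengthened. The forecaster concluded that the transition state should be late, and it reasoned so because the heavy-atom bond would be largely broken there and the ethene unit would be approaching planarity.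

Bond orders (Wiberg, IAO basis) and IAO charges are ours, at B3LYP-D3(BJ)/def2-SVP on the geometries of the RGD1 data set. The saddle point and the energies are that set's own: electronic energies at B3LYP-D3/TZVP in the gas phase, each side as the set optimised it, each molecule on its own. The set assigned the saddle point to this reaction with a trained classifier, and it reports no path followed from it at a DFT level.

At the saddle point the reacting atoms C7, C9, C3 and H3 form a ring of four atoms. The bond between hydrogen and the terminal carbon comes first in this account: the optimised structure has C3-H3 measuring 1.78 Å at the transition state. On that distance, the forecast of 1.45 Å for C3-H3 is 0.33 Å shorter than the calculated value. Its partner on the other side of the hydrogen appears as C7-H3 measuring 1.16 Å. The carbon-carbon bond to the imine carbon is found as C9-C7 measuring 1.66 Å. The forecast of 2.20 Å for C9-C7 is 0.54 Å longer than the calculated value.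

The bond orders describe the same picture in another measure. The analysis assigns a bond order of 0.14 for C3-H3 and a bond order of 0.75 for C9-C7, and the bond within the ethyl unit shows a bond order of 1.21 for C9-C3. Expressed as shares of each bond's change: C3-H3 has made 85% of its change in bond order, and C9-C7 has made 25% of its change in bond order. For the new bond to hydrogen, C7-H3 has made 77% of its change in bond order. Over the whole set, the three forming and breaking bonds have made 62% of their change in bond order on average. As to where the saddle point stands between the two sides, the blind forecast that the transition state would be late holds: this is a late transition state.

The energies come next. The calculation gives a reaction energy that comes to 26.7 kcal/mol. For the way back it yields a reverse barrier above the separate products that comes to 50.2 kcal/mol. The forward direction has a barrier above the reactant that comes to 76.9 kcal/mol. Regarding this height, the blind forecast of 97.0 kcal/mol for the barrier lies 20.1 kcal/mol over the calculated value.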